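The question is this: for `O=[N+]([O-])/[CH:2]=[CH:3]/[CH:1]=[CH2:4].CN(C)C(=O)C[CH:8]=[O:6]>>CN(C)C(=O)C[C@H:8]1[CH2:4][CH:1]=[CH:3][C@H:2]([N+](=O)[O-])[O:6]1`, how high is the barrier, how long are the two forming bonds at the transition state, and where on the path does that transition state stand?

On seeing the structures, the forecaster reasoned that the nitro group on C2 would pull density from the whole carbon chain and, mistakenly, that it would make C2 the carbon best suited to receive a nucleophilic oxygen; in fact the group makes the far carbon, C4, the electrophilic end of the chain. As drawn, from left to right, this step is a hetero-Diels-Alder reaction of a diene with a heterodienophile. Partner A is `[CH2:4]=[CH:1]/[CH:3]=[CH:2]/[N+](=O)[O-]`, which bears C1, C2, C3 and C4, and partner B is `CN(C)C(=O)C[CH:8]=[O:6]`, which bears O6 and C8. Two bonds form, C4-C8 and C2-O6, and they close a six-membered ring that contains O6. In the drawn product C1-C3 rises to a double bond, while C4-C1, C3-C2 and C8-O6 each drop to a single bond.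

The forecaster argued that O6 would be the nucleophilic end of the carbonyl group. It concluded, from its mistaken premise about C2, that the pairing of C2 with O6 should be well matched. The forecaster judged that C4 and C8 would both be electrophilic ends, so that their pairing should be mismatched. From this one would expect C2-O6 to be the shorter forming bond at the transition state. The forecaster expected C4-C8 to be clearly longer. With one bond developed and the other still open, the forecaster pictured a geometry midway between reactants and product. It concluded that the transition state should be central. For the energy, the forecaster reasoned that an electron-poor chain and a carbonyl group of limited activation would interact only weakly. It expected this poor match and the absence of any surrounding medium to push the barrier up.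

Now the calculation. The saddle point has a single imaginary frequency of 598i cm-1, and along the path the bonds change in one stage. The shape of the transition state is exo.

The oxygen end comes up for inspection with a C2-O6 distance of 1.99 Å at the transition state. The forecast of 2.02 Å for C2-O6 is 0.03 Å longer than the calculated value and counts as a hit. At the carbon end, the optimised structure has a C4-C8 distance of 2.02 Å. The forecast of 2.40 Å for C4-C8 is 0.38 Å longer than the calculated value. For comparison with the finished ring, the path ends with a C4-C8 distance of 1.55 Å at the product end of the path and a C2-O6 distance of 1.40 Å.

Distances alone leave the electronic side of the question open. Charges are IAO charges and bond orders are Wiberg bond orders in the IAO basis, at B3LYP-D3(BJ)/def2-SVP. The forming bonds carry a bond order of 0.50 for C4-C8 at the transition state and a bond order of 0.38 for C2-O6. Along the old carbon chain stand a bond order of 1.44 for C1-C3, a bond order of 1.39 for C4-C1 and a bond order of 1.41 for C3-C2. The carbonyl group of partner B shows a bond order of 1.39 for C8-O6. Charge moves between the two molecules as well: partner A has given up 0.16 e of charge at the transition state, and partner B has taken up 0.16 e of charge at the transition state. C4-C8 has made 51% of its change in bond order at the transition state, and C2-O6 has made 38% of its change in bond order. The two forming bonds have made 44% of their change in bond order on average. On the position of the saddle point along the path, the blind forecast that the transition state would be central holds: the saddle point is central.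

That leaves the energy. Unless something else is named, an energy here is an electronic energy at B3LYP-D3(BJ)/def2-TZVP on geometries from B3LYP-D3(BJ)/def2-SVP in the gas phase and a barrier is counted from the separated molecules. The step as a whole comes out with a reaction energy of -23.8 kcal/mol at B3LYP-D3(BJ)/def2-TZVP//B3LYP-D3(BJ)/def2-SVP in the gas phase, in electronic energy, between the separate, relaxed molecules of the two sides. To reach the saddle point, the calculation assigns 28.7 kcal/mol of electronic energy to distort partner A into its transition-state shape at B3LYP-D3(BJ)/def2-SVP in the gas phase. Partner B requires 18.1 kcal/mol of electronic energy to distort partner B into its transition-state shape at B3LYP-D3(BJ)/def2-SVP in the gas phase. Once the two meet, there is an electronic interaction energy of -30.7 kcal/mol between the two distorted partners at the transition state at B3LYP-D3(BJ)/def2-SVP in the gas phase. A first value for the climb is a barrier of 16.2 kcal/mol at B3LYP-D3(BJ)/def2-SVP in the gas phase, in electronic energy, above the separated molecules. The answer to the question asked is a barrier of 23.0 kcal/mol at B3LYP-D3(BJ)/def2-TZVP//B3LYP-D3(BJ)/def2-SVP in the gas phase, in electronic energy, above the separated molecules. The blind forecast of 29.0 kcal/mol for the barrier in electronic energy above the separated molecules at B3LYP-D3(BJ)/def2-TZVP//B3LYP-D3(BJ)/def2-SVP in the gas phase lies 6.0 kcal/mol over the calculated value. On the same geometries the more reliable ωB97M-V/def2-TZVP gives this step a barrier of 23.2 kcal/mol and a reaction energy of -33.3 kcal/mol.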